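`COC(=O)[C:2]1=[C:9](c2ccccc2)[CH2:8][O:3][C:6](=O)[CH2:4]1`

Take the drawing first, and read it with me around the six-membered ring. C2 carries the methyl ester group. C9, its neighbour across the ring double bond, carries the phenyl group. C8 is a methylene joined to C9 and to the ring oxygen O3, and C4 is a methylene joined to C2 and to the carbonyl carbon C6. So each of the two substituted ring carbons has one methylene beside it, and O3 and C6 close the ring between those two methylenes.

Here is the step you are looking at: `COC(=O)[C:2]1=[C:9](c2ccccc2)[CH2:8][O:3][C:6](=O)[CH2:4]1>>COC(=O)[C:2]([C:9](c1ccccc1)=[CH2:8])=[CH2:4].O=[C:6]=[O:3]`.

The step drawn here, read from left to right, is a retro-hetero-Diels-Alder loss of carbon dioxide from a 3,6-dihydro-2-pyranone to a diene.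

What has to happen in the bonds? You can read that off the two sides. C4-C6 breaks and C8-O3 breaks, so the ring opens at two places, and O3 and C6 leave as carbon dioxide. O3-C6 rises to a double bond. C4-C2 rises to a double bond, C9-C8 rises to a double bond, and C2-C9 drops to a single bond. You now have the ester group and the phenyl group on the two inner carbons of a diene, with C4 and C8 as its methylene ends.

What would you expect from the structures alone? The forecaster reasoned that breaking C8-O3 would leave C8 short of electrons. It thought the phenyl group on C9 would then help C8 through the C9 double bond, which is probably mistaken: C9 is the middle carbon of the allyl unit, so a charge on C8 would spread to C2 and not into the phenyl group. Breaking C4-C6 should leave C4 rich in electrons, and the ester group should help there through C2. The forecaster reasoned that the carbon-oxygen bond would be the weaker of the two. The forecaster concluded that C8-O3 would change ahead of C4-C6. The forecaster expected one concerted event all the same, with a single transition state and no intermediate. It thought the second cleavage would go on from the first with no separate minimum. The forecaster argued that both bonds would have to be largely broken before the diene and carbon dioxide paid back any energy. It reasoned that the phenyl and ester groups would ease this somewhat, and it inferred a value for the barrier from that. The transition state should lie around the middle of the path, with both bonds clearly stretched and neither gone.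

Now walk the path with me. Two conventions come with the numbers. Unless something else is named, an energy here is an electronic energy at B3LYP-D3(BJ)/def2-SVP in the gas phase, and a barrier is counted from the minimum at the reactant end of the path. Bond orders are Wiberg bond orders in the IAO basis.

Keep your eye on the two ring bonds that have to break, C4-C6 and C8-O3.

23% into the stretch of the path in which the bonds change, the electronic energy at B3LYP-D3(BJ)/def2-SVP in the gas phase stands at 30.0 kcal/mol above the minimum at the reactant end of the path; C4-C6 is 1.56 Å long (bond order 0.90), C8-O3 is 1.86 Å long (0.71).

Where along this stretch is the saddle point? The transition state comes at 53% of the stretch of the path in which the bonds change. The blind forecast that the transition state would be central holds: judged by how far the bond changes have come, the transition state is central.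

How high is it? The climb comes out as a barrier of 43.8 kcal/mol in electronic energy above the minimum at the reactant end of the path at B3LYP-D3(BJ)/def2-SVP in the gas phase. Beside it stands a barrier of 49.4 kcal/mol in electronic energy above the minimum at the reactant end of the path at ωB97M-V/def2-TZVP//B3LYP-D3(BJ)/def2-SVP in the gas phase. For the height of the climb, the blind forecast of 37.0 kcal/mol for the barrier in electronic energy above the minimum at the reactant end of the path at B3LYP-D3(BJ)/def2-SVP in the gas phase came out 6.8 kcal/mol too low.

Do the two bonds go in step, or one after the other? Compare them at the midpoint of each change. C8-O3 reaches half of its change at 42% of the stretch of the path in which the bonds change. C4-C6 reaches half of its change at 59% of that stretch. At the transition state, C4-C6 is less advanced than C8-O3. Now the sequence: the blind forecast that C8-O3 would change before C4-C6 along the path holds: along the path C8-O3 changes before C4-C6.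

And how many stages are there? The forecast that the path would run in one stage holds: the path has a single stage.

Go past the saddle point, return to the same two bonds and read them once more.

73% into the stretch of the path in which the bonds change, the electronic energy at B3LYP-D3(BJ)/def2-SVP in the gas phase stands at 36.8 kcal/mol above the minimum at the reactant end of the path; C4-C6 is 2.03 Å long (bond order 0.28), C8-O3 is 2.31 Å long (0.09). The point at 73% of that stretch is not the path's end: its energy stands 39.4 kcal/mol above the minimum at the product end of the path. Overall the step has a reaction energy of -2.6 kcal/mol in electronic energy between the minima at the two ends of the path at B3LYP-D3(BJ)/def2-SVP in the gas phase.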